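`C[C:7](C)=[S+:4][O-:8].c1cncc([C:9]#[CH:5])c1`

Two bonds have to be made, C7-C9 and O8-C5, and none has to be broken outright: `C[C:7](C)=[S+:4][O-:8].c1cncc([C:9]#[CH:5])c1>>C[C:7]1(C)[S:4][O:8][CH:5]=[C:9]1c1cccnc1`. The step drawn here, read from left to right, is a 1,3-dipolar cycloaddition of a sulfine (a thiocarbonyl oxide) to an alkyne. The sulfine `C[C:7](C)=[S+:4][O-:8]` contains the three-atom chain C7, S4, O8. C7 carries two methyl groups and a double bond to S4; S4 bears the formal positive charge and a single bond to O8, which bears the formal negative charge. The alkyne `[CH:5]#[C:9]c1cccnc1` has the triple bond C9-C5. C5 is the terminal carbon and carries a hydrogen, and C9 carries a pyridine ring, attached through the ring carbon next but one to the nitrogen. On the product side stands `C[C:7]1(C)[S:4][O:8][CH:5]=[C:9]1c1cccnc1`, one neutral molecule with a five-membered ring in the order C7, S4, O8, C5, C9. The new bond C7-C9 joins the carbon with the two methyl groups to the carbon with the pyridine ring, and the new bond O8-C5 joins the oxygen to the carbon with the hydrogen. C7-S4 drops to a single bond. C9-C5 is drawn as a double bond inside the ring. S4, flanked by C7 and O8, carries no formal charge in the product. A reaction energy is the difference between the separate, relaxed molecules of the two sides; all energies are electronic energies in the gas phase; one set of geometries, optimised at B3LYP-D3(BJ)/def2-SVP, serves both levels. For this step the calculation gives a reaction energy of -47.4 kcal/mol at B3LYP/def2-SVP and of -56.6 kcal/mol at B3LYP-D3(BJ)/def2-SVP; that is a shift of -9.2 kcal/mol. For this class (679 counted steps), the shift has a median of -8.7 kcal/mol, eight of ten from -10.6 kcal/mol to -6.5 kcal/mol; among those counted, this step lies inside that span. As to a further step of the class, take 8.7 kcal/mol off the value at B3LYP/def2-SVP, and the result estimates its reaction energy at B3LYP-D3(BJ)/def2-SVP, with a margin of 2.2 kcal/mol, that span's farthest reach from its median; the margin tells how well the one level can stand in for the other in this class, not how accurate either is. For this step the rule yields -47.4 kcal/mol less 8.7 kcal/mol, that is -56.1 kcal/mol, against -56.6 kcal/mol at B3LYP-D3(BJ)/def2-SVP; 0.5 kcal/mol apart, inside the margin. A basis as small as def2-SVP describes oxidised sulfur poorly. B3LYP-D3(BJ)/def2-SVP puts this step's reaction energy too low: on the same geometries ωB97M-V/def2-TZVP gives -45.6 kcal/mol.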